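The drawing comes first: `CC(=O)[C:6]1=[CH:7]CCC[C@@H:4]1[N:8]=[N+:2]=[N-:3]>>CC(=O)[C:6]1=[CH:4]CCC[C@H:7]1[N:3]=[N+:2]=[N-:8]`. The ring as drawn has six carbons. C4 carries one hydrogen and the azide chain, bound through N8. Its neighbour C6 carries the acetyl group and is doubly bonded to C7, which carries one hydrogen. The three carbons C4, C6 and C7 make a row with the acetyl group on the middle one. The chain runs N8, N2, N3, with N3 at its free end. The step drawn here, read from left to right, is a [3,3]-sigmatropic shift of an allylic azide (Winstein rearrangement). The two sides of this step are mirror images of one molecule, which a drawing without stereo marks does not show: the step is degenerate.

Setting the two sides of the drawing against each other, N3-C7 forms and N8-C4 breaks. C6-C7 drops to a single bond, and C4-C6 rises to a double bond. How long are the two bonds at the saddle point? Does one of them run ahead of the other? Where between the two ends does that point lie, and how high is it?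

The saddle point has a single imaginary frequency of 304i cm-1, and its structure shows lengths of 2.17 Å for N3-C7 and 2.15 Å for N8-C4 at the transition state. For comparison, the old bond starts as N8-C4 at 1.49 Å at the reactant end of the path, and the new one ends as N3-C7 at 1.49 Å at the product end of the path.

For the bonding itself, the bond orders are of Wiberg's kind, in the IAO basis and the charges are IAO charges, at B3LYP-D3(BJ)/def2-SVP. The saddle point carries an N3-C7 bond order of 0.32 at the transition state and an N8-C4 bond order of 0.32. Counted from its own starting value, how far has each bond come? N3-C7 has made 34% of its change in bond order, while N8-C4 has made 65% of its change in bond order. Along the path N3-C7 lags behind N8-C4. For the place of the saddle point on the path, on average the two forming and breaking bonds stand at 50% of their change in bond order at the transition state, and the transition state is central. Is there an intermediate on the way? The path has a single stage.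

What does the charge do at the two ends of the chain? The free end shows N3 with a charge of -0.19 e at the reactant end of the path and N3 with a charge of -0.31 e at the transition state. The nitrogen bound to C4 shows N8 with a charge of -0.31 e at the reactant end of the path and N8 with a charge of -0.33 e at the transition state.

How high is the climb? Unless something else is named, an energy here is an electronic energy with zero-point energy at ωB97M-V/def2-TZVP on geometries from B3LYP-D3(BJ)/def2-SVP in the gas phase, and a barrier is counted from the reactant at its lowest located minimum. The calculation gives a barrier of 25.8 kcal/mol in electronic energy with zero-point energy above the reactant at its lowest located minimum at ωB97M-V/def2-TZVP//B3LYP-D3(BJ)/def2-SVP in the gas phase. Where does the step end? It closes with a reaction energy in electronic energy with zero-point energy between the separate, relaxed molecules of the two sides at ωB97M-V/def2-TZVP//B3LYP-D3(BJ)/def2-SVP in the gas phase that comes to 0.0 kcal/mol.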